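`[H]/N=C1\C[NH:9][C:4](=O)[N:5]=[CH:1]1`

The bond to make is N9-C1 and the bond to break is N9-C4 in `[H]/N=C1\C[NH:9][C:4](=O)[N:5]=[CH:1]1>>[H]/N=C1\C[NH:9][CH:1]1[N:5]=[C:4]=O`. In this step a carbon-nitrogen bond forms, a carbon-nitrogen bond breaks, a carbon-nitrogen single bond becomes a double bond and a carbon-nitrogen double bond becomes a single bond; the steps of its class, steps that start from one molecule, taken from a public data set and computed anew, all share this pattern of bonds between the same elements. For the class it counts which bonds change and which of them share an atom, nothing else in the molecule; no member has more than 10 non-hydrogen atoms. What are you looking at in the reactant? It is a ring of six atoms, and you can walk it from N9. N9 carries one hydrogen and is bonded to a methylene carbon and to C4. C4 is a carbonyl carbon, doubly bonded to its oxygen, and it links N9 to N5. N5 bears no hydrogen and is doubly bonded to C1. C1 bears one hydrogen, and its remaining bond goes to the ring carbon that carries an imine group, and that carbon is in turn bonded to the methylene carbon. Which atoms take part in the change? At the saddle point N9, C1, N5 and C4 form a ring of four atoms. C1-N5 drops to a single bond, and C4-N5 rises to a double bond. And what is new in the product? You now have a ring of four atoms, made up of N9, C1, the imine carbon and the methylene carbon. On C1 sits an isocyanate group, attached through N5, with C4 doubly bonded to N5 and to its oxygen. Gas phase, electronic energies, barriers from the minimum at the reactant end of the path; the geometries come from B3LYP-D3(BJ)/def2-SVP. This step's barrier reads 59.4 kcal/mol at M06-2X/def2-TZVP and 57.2 kcal/mol at ωB97M-V/def2-TZVP, a move by -2.2 kcal/mol. Among the 116 steps of its class computed alike the median move is -1.6 kcal/mol; between -2.4 kcal/mol and -0.6 kcal/mol lie eight of ten: this step lies inside that span. For a next step of this class computed alike, add the class's median to its barrier at M06-2X/def2-TZVP and allow 1.0 kcal/mol either way for the barrier at ωB97M-V/def2-TZVP: in the class itself that held for eight of ten or more of the steps. With nothing added this step's barriers at M06-2X/def2-TZVP and at ωB97M-V/def2-TZVP lie 2.2 kcal/mol apart; with the median added the sum reads 57.8 kcal/mol and misses by 0.6 kcal/mol: within the allowance. This step is itself among the 116 steps counted.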